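What does the step `CC/[N:6]=[CH:9]/[C:5](C(=O)OC)=[N+:4]=[N-:8]>>CC[n:6]1[cH:9][c:5](C(=O)OC)[n:4][n:8]1` do to its bonds, and what stands on each side of it? As drawn, an ethyl group sits on N6, a hydrogen on C9, and the methyl ester group on C5, the carbon next to C9. As drawn, from left to right, this step is a ring closure of an alpha-diazoimine to a 1,2,3-triazole. The left side, `CC/[N:6]=[CH:9]/[C:5](=[N+:4]=[N-:8])C(=O)OC`, is one open-chain molecule. N6 and C9 form its imine unit, with a double bond between them, and C5, N4 and N8 form its diazo unit, in which N4 carries a formal positive charge and N8, at the end of the chain, a formal negative charge. The right side, `CC[n:6]1[cH:9][c:5](C(=O)OC)[n:4][n:8]1`, is also one molecule: a neutral five-membered ring built from N6, C9, C5, N4 and N8. The new bond is N6-N8, which joins the two ends of the five-atom chain and closes the ring. In the ring, N8 stands between N4 and N6, which puts three nitrogens in a row, and C9 and C5 are the two ring carbons. No bond breaks as drawn. With the ring written in localised double bonds, N6-C9 and C5-N4 drop to single bonds and C9-C5 rises to a double bond. Everything here is at B3LYP-D3(BJ)/def2-SVP in the gas phase, the geometries and harmonic frequencies too; for both reaction energies the reactant side's energy is taken off the product side's: a difference between the reactant and the product, each at its lowest located minimum; the class is one in which one molecule becomes another; 298.15 K, every species an ideal gas at 1 atm. This step's reaction energy is -18.1 kcal/mol in electronic energy and -15.0 kcal/mol in free energy: a correction of +3.1 kcal/mol. The entropy term alone comes to +1.8 kcal/mol: as many molecules leave as entered, and what changes is mostly vibration; beside the entropy term stands +1.3 kcal/mol of zero-point energy and thermal enthalpy. Over all 14,077 computed steps in which one molecule becomes another, whatever their class, none larger than 26 non-hydrogen atoms, the corrections have their median at 0.0 kcal/mol; -1.7 kcal/mol to +2.8 kcal/mol holds four in five; without a class to go by, the estimate is the electronic reaction energy itself, give or take 2.8 kcal/mol. Set apart as this class, 92 counted steps show a median correction of +3.1 kcal/mol, with +2.3 kcal/mol to +3.7 kcal/mol for four in five; this step's own correction lies inside that range. The class's rule gives a further step's reaction energy in free energy as its electronic reaction energy plus 3.1 kcal/mol, give or take 0.8 kcal/mol, as far as that range reaches from the median; the two margins come from how far the corrections scatter; the error of the level itself is in neither. This step by the coarser rule: -18.1 kcal/mol unchanged, against -15.0 kcal/mol from the calculation, a gap of 3.1 kcal/mol, outside that rule's margin of 2.8 kcal/mol. With the class's median, -18.1 kcal/mol plus 3.1 kcal/mol, the estimate for this step, -15.0 kcal/mol, meets the computed value to the tenth; here the class's rule comes nearer.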